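A: The forecaster could see the structures and the bonds that change. It could see no number of the calculation.

B: Then show me the drawing it had.

A: `C1C[C@H]2[C@H](c3c(N4CCC[C@H]24)cccc3)[N:5]1Cc1ccc(C)cc1.C[CH2:7][Br:2]>>Cc1ccc(C[N@@+:5]2([CH2:7]C)CC[C@@H]3[C@H]4CCCN4c4ccccc4[C@@H]32)cc1.[Br-:2]`

B: What kind of step is that?

A: The drawing shows a halide displacement at carbon by a tertiary amine.

B: Read the atoms off for me.

A: In the reactants N5 is a neutral ring nitrogen with three carbon neighbours, and C7 carries Br2 and a methyl group. N5-C7 forms and C7-Br2 breaks. In the products N5 bears four carbons and a positive charge, and bromide stands apart with a negative charge.

B: How did the forecaster reason toward the energy?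

A: It reasoned that only the attraction within the ion pair would steady the growing separation of charge. It judged that bromide would be a good leaving group. It assumed that bringing two molecules together would add a free-energy cost to the electronic barrier.

B: And the geometry of the transition state?

A: The forecaster thought that the groups around N5 and the methyl group on C7 would keep N5-C7 somewhat long. It expected the large ring framework to carry some of the positive charge. It also expected C7-Br2 to be well stretched, with bromide substantially expelled.

B: Good. How high does the barrier lie, then?

A: Barriers count from the separate molecules, as gas-phase free energy (Grimme's treatment of low modes, at 298 K and 1 atm), if nothing else is said. The neural network potential OrbMol v2 gave the energies and geometries. The step needs a 40.7 kcal/mol barrier. The blind guess of 33.0 kcal/mol for the barrier was 7.7 kcal/mol too low. The path began from one starting conformer.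

B: Now the bond that forms.

A: GFN2-xTB gave both the charges and the Wiberg bond orders. The optimised transition state has N5-C7 at 2.04 Å in the transition state. The forecast of 2.08 Å for N5-C7 ended up 0.04 Å too long.

B: What stands beside that length?

A: The computed structures show N5-C7 of length 1.52 Å at the product end of the path. They also show N5-C7 with a bond order of 0.35 at the saddle.

B: And the bond that breaks?

A: The computation returns C7-Br2 with a bond order of 0.51. Its computed lengths are C7-Br2 at 1.96 Å in the path's first minimum and C7-Br2 at 2.57 Å in the transition structure. The forecast of 2.55 Å for C7-Br2 proved 0.02 Å too short. The potential was built to copy ωB97M-V/def2-TZVPD.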